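`CCO[C:3](=[O:8])[CH2:4][OH:6]`

Four bonds carry this step: C3-H4 forms, O8-H6 forms, C4-H4 breaks, and O6-H6 breaks. The reactant `CCO[C:3](=[O:8])[CH2:4][OH:6]` holds an ester carbon C3 with its carbonyl oxygen O8, and next to it the carbon C4, which bears the hydrogen H4 and the hydroxyl oxygen O6 with its hydrogen H6. In the product `CCO[C@@H:3]([OH:8])[CH:4]=[O:6]` both hydrogens have changed places. The former H4 now sits on C3 and the former H6 on O8, so C3 has become a carbon with four single bonds. In the drawn structures C3-O8 drops to a single bond, while C4-O6 rises to a double bond, and C4 ends as an aldehyde carbon. At the saddle point the reacting atoms form a ring of six atoms. The saddle point and the minima on both sides were optimised at B3LYP-D3(BJ)/def2-SVP in the gas phase; all other levels are single points on those structures. Two questions are open. How high is the barrier for moving two hydrogens in the same step, and how much does that number move when the level changes? A convention comes before any energy: what follows is electronic energy at B3LYP-D3(BJ)/def2-SVP in the gas phase wherever nothing else is named, with each barrier counted from the minimum at the reactant end of the path. For the climb itself, the calculation gives a barrier in electronic energy above the minimum at the reactant end of the path at B3LYP-D3(BJ)/def2-SVP in the gas phase that comes to 56.8 kcal/mol. From one end of the path to the other it gives a reaction energy of 19.6 kcal/mol in electronic energy between the minima at the two ends of the path at B3LYP-D3(BJ)/def2-SVP in the gas phase. The next level keeps the basis set and leaves out the dispersion term; here the calculation gives a barrier in electronic energy above the minimum at the reactant end of the path at B3LYP/def2-SVP//B3LYP-D3(BJ)/def2-SVP in the gas phase that comes to 57.0 kcal/mol. As for the shift, set against B3LYP-D3(BJ)/def2-SVP, B3LYP/def2-SVP//B3LYP-D3(BJ)/def2-SVP moves the barrier, counted from the minimum at the reactant end of the path, by 0.2 kcal/mol, which counts as about the same, both in electronic energy in the gas phase. Between the two minima the calculation gives a reaction energy of 19.7 kcal/mol in electronic energy between the minima at the two ends of the path at B3LYP/def2-SVP//B3LYP-D3(BJ)/def2-SVP in the gas phase. The remaining level changes both functional and basis set, and there the calculation gives a barrier in electronic energy above the minimum at the reactant end of the path at ωB97M-V/def2-TZVP//B3LYP-D3(BJ)/def2-SVP in the gas phase that comes to 59.5 kcal/mol. For the two ends of the path it gives a reaction energy of 19.7 kcal/mol in electronic energy between the minima at the two ends of the path at ωB97M-V/def2-TZVP//B3LYP-D3(BJ)/def2-SVP in the gas phase. As for the barrier, set against B3LYP-D3(BJ)/def2-SVP, ωB97M-V/def2-TZVP//B3LYP-D3(BJ)/def2-SVP raises the barrier, counted from the minimum at the reactant end of the path, by 2.7 kcal/mol, both in electronic energy in the gas phase.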